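`C(C/[CH:7]=[CH:3]/[CH:9]=[CH2:6])C[CH:2]=[CH2:5]`

Two bonds have to be made: C6-C5 forms and C7-C2 forms. Both lie within one molecule, `C(C/[CH:7]=[CH:3]/[CH:9]=[CH2:6])C[CH:2]=[CH2:5]`. In it the diene unit C7, C3, C9, C6 and the terminal alkene C2, C5 are joined by a chain of three methylene groups.

What happens to the double bonds as drawn? C6-C9 drops to a single bond, C3-C7 drops to a single bond, and C5-C2 drops to a single bond. C9-C3 rises to a double bond. The product is `C1C[C@@H:7]2[CH:3]=[CH:9][CH2:6][CH2:5][C@H:2]2C1`, a bicycle in which a six-membered ring and a five-membered ring share the bond C7-C2.

Which arrangement was located at the saddle point? It is the trans one, and the drawn product carries the two stereocentres C7 and C2.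

On what footing do the energies stand? The saddle point and the minima on both sides were optimised at B3LYP-D3(BJ)/def2-SVP, and every other level is a single point on those geometries. Throughout, energies are given in electronic energy at B3LYP-D3(BJ)/def2-SVP in the gas phase, unless something else is named, and a barrier is counted from the reactant at its lowest located minimum.

How does the barrier of this step differ once another level is applied to the same geometries? That is asked level by level, starting with the other level that keeps the basis set of the geometry and carries the same kind of correction.

For this saddle point, going from B3LYP-D3(BJ)/def2-SVP to PBE0-D3(BJ)/def2-SVP//B3LYP-D3(BJ)/def2-SVP, in electronic energy in the gas phase, lowers the barrier, counted from the reactant at its lowest located minimum, by 2.5 kcal/mol.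

What does the next level do? In the calculation, going from B3LYP-D3(BJ)/def2-SVP to M06-2X/def2-TZVP//B3LYP-D3(BJ)/def2-SVP, in electronic energy in the gas phase, raises the barrier, counted from the reactant at its lowest located minimum, by 4.2 kcal/mol.

The three remaining levels share one functional and differ in basis set. With the basis set of the geometry, going from B3LYP-D3(BJ)/def2-SVP to ωB97X-D/def2-SVP//B3LYP-D3(BJ)/def2-SVP, in electronic energy in the gas phase, raises the barrier, counted from the reactant at its lowest located minimum, by 3.3 kcal/mol. Next, going from B3LYP-D3(BJ)/def2-SVP to ωB97X-D/6-311+G(d,p)//B3LYP-D3(BJ)/def2-SVP, in electronic energy in the gas phase, raises the barrier, counted from the reactant at its lowest located minimum, by 5.3 kcal/mol. Finally, going from B3LYP-D3(BJ)/def2-SVP to ωB97X-D/def2-TZVP//B3LYP-D3(BJ)/def2-SVP, in electronic energy in the gas phase, raises the barrier, counted from the reactant at its lowest located minimum, by 6.0 kcal/mol.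

How high, then, is the barrier itself at each level? The starting value is a 24.1 kcal/mol barrier in electronic energy above the reactant at its lowest located minimum at B3LYP-D3(BJ)/def2-SVP in the gas phase. The single points give a 21.6 kcal/mol barrier in electronic energy above the reactant at its lowest located minimum at PBE0-D3(BJ)/def2-SVP//B3LYP-D3(BJ)/def2-SVP in the gas phase. Then comes a 28.2 kcal/mol barrier in electronic energy above the reactant at its lowest located minimum at M06-2X/def2-TZVP//B3LYP-D3(BJ)/def2-SVP in the gas phase. The next entry is a 27.4 kcal/mol barrier in electronic energy above the reactant at its lowest located minimum at ωB97X-D/def2-SVP//B3LYP-D3(BJ)/def2-SVP in the gas phase. The computed value after that is a 29.4 kcal/mol barrier in electronic energy above the reactant at its lowest located minimum at ωB97X-D/6-311+G(d,p)//B3LYP-D3(BJ)/def2-SVP in the gas phase. The series closes with a 30.1 kcal/mol barrier in electronic energy above the reactant at its lowest located minimum at ωB97X-D/def2-TZVP//B3LYP-D3(BJ)/def2-SVP in the gas phase.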